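`C[CH:9]=[N+:3]=[N-:7].CCS(=O)(=O)[C:2]#[N:4]`

One group is all that separates these two reactions: C9 of the smaller partner carries a methyl group in one and a hydrogen in the other. The second partner, `CCS(=O)(=O)C#N`, stays the same in both. The methyl member is drawn as `C[CH:9]=[N+:3]=[N-:7].CCS(=O)(=O)[C:2]#[N:4]>>CCS(=O)(=O)[C:2]1=[N:4][N:7]=[N:3][C@H:9]1C`, and the hydrogen member as `[CH2:9]=[N+:3]=[N-:7].CCS(=O)(=O)[C:2]#[N:4]>>CCS(=O)(=O)[C:2]1=[N:4][N:7]=[N:3][CH2:9]1`.

Reading the drawings, C9-C2 forms and N7-N4 forms, so two new bonds close a ring of five atoms. The cyano group of the second partner gives up its triple bond, and C2-N4 stays in the ring as a double bond. C9-N3 drops to a single bond. The varied group therefore sits directly on an atom that gains a bond, right where the new ring starts to close.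

That leaves a few practical questions. Does a methyl group on C9 move the barrier, and in which direction? What happens at the new bond on that carbon? Where does each reaction end up?

Energies come first, and energies are given in electronic energy at ωB97M-V/def2-TZVP//B3LYP-D3(BJ)/def2-SVP in the gas phase, unless something else is named, and a barrier is counted from the separated molecules. From the hydrogen member to the methyl member the barrier in electronic energy above the separated molecules at ωB97M-V/def2-TZVP//B3LYP-D3(BJ)/def2-SVP in the gas phase goes down by 2.8 kcal/mol, from 5.1 kcal/mol to 2.3 kcal/mol.

Now the transition states, where the bond orders are of Wiberg's kind, in the IAO basis, at B3LYP-D3(BJ)/def2-SVP. The bond to look at next is the one on the changed carbon, C9-C2. C9-C2 at the transition state of the methyl member, 2.03 Å, is longer than that bond at the transition state of the hydrogen member, 1.98 Å. The other new bond, N7-N4, joins the two nitrogen ends, well away from the varied group in the drawing. The optimised hydrogen structure has 1.98 Å for C9-C2 and 2.61 Å for N7-N4 at the transition state of the hydrogen member, and the optimised methyl structure has 2.03 Å for C9-C2 and 2.59 Å for N7-N4 at the transition state of the methyl member. Across the forming bonds as a whole, the two members are about the same in the N7-N4 distance, the mean share of their change in bond order that the two forming bonds have made and the synchronicity, all at the transition state.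

Which of the two new bonds has come further in each member? C9-C2 is further along than N7-N4 at the transition state of the hydrogen member, and C9-C2 is further along than N7-N4 at the transition state of the methyl member. As for the place of this point on the path, the transition state is early in both members.

Then the ring products. The reaction energy in electronic energy between the separate, relaxed molecules of the two sides at ωB97M-V/def2-TZVP//B3LYP-D3(BJ)/def2-SVP in the gas phase for the hydrogen member, -24.8 kcal/mol, is higher than that for the methyl member, -28.0 kcal/mol.

The method behind the geometries has its own barriers: the barrier in electronic energy above the separated molecules at B3LYP-D3(BJ)/def2-SVP in the gas phase for the methyl member, -4.8 kcal/mol, is lower than that for the hydrogen member, -0.8 kcal/mol.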